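A retro-ene-like fragmentation over six atoms: that is what the forecaster thought on seeing `[H]/N=[C:9](N)/[N:8]=[C:1](/C)[CH:5](C)[CH3:6]`. I keep that thought and read the drawing for myself.

H6 sits on C6. C6 is bonded to C5, C5 to C1, C1 to N8, N8 to C9. The products are `[CH2:6]=[CH:5]C`, `C[C:1]#[N:8]` and `[H]/N=[CH:9]\N`. So C9-H6 forms. C6-H6 breaks, C5-C1 breaks, C9-N8 breaks. The reacting atoms close a ring of six at the transition state. One bond forms and three break. That much I can commit to.

Now the forecast. The forecaster reasoned that cleaving a carbon-carbon single bond along with a carbon-nitrogen single bond should be costly. It reasoned that a carbon taking up the hydrogen would add to the cost. The amino and imino groups on C9 were thought to help somewhat, since the forecaster pictured them stabilising the developing amidine product. The barrier was expected to lie above that of an ordinary retro-ene reaction. On geometry, the forecaster assumed that hydrogen transfers of this kind would run fairly synchronously. The hydrogen should then sit roughly midway between its two carbons, and the forming bond was expected to be stretched beyond a normal carbon-hydrogen bond. The forecaster thought that C9-N8 would be stretched only in part, since it pictured the nitrile as partly developed there. With the breaking bonds extended but not gone, it reasoned that the transition state would be central.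

I go to the calculation, bond by bond. I start with the hydrogen. In the optimised saddle point I find a C9-H6 distance of 1.23 Å at the transition state, and the same bond ends as a C9-H6 distance of 1.10 Å at the product end of the path. The blind forecast of 1.40 Å for C9-H6 at the transition state came out 0.17 Å too long. On the donor side, C9-H6 at the transition state, 1.23 Å, is shorter than C6-H6, 1.48 Å.

Next the bond from the amidine carbon to nitrogen. It starts as a C9-N8 distance of 1.40 Å at the reactant end of the path, and the saddle point has a C9-N8 distance of 2.13 Å at the transition state. On this length, the forecast of 1.90 Å for C9-N8 came out 0.23 Å too short.

The carbon-carbon bond remains. It goes from a C5-C1 distance of 1.53 Å at the reactant end of the path to a C5-C1 distance of 1.85 Å at the transition state.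

How far has each bond come? I need a convention: bond orders are Wiberg bond orders in the IAO basis and charges are IAO charges, at B3LYP-D3(BJ)/def2-SVP. For the hydrogen, C9-H6 has made 66% of its change in bond order at the transition state, and C6-H6 has made 68% of its change in bond order. For the two heavy-atom bonds, C9-N8 has made 73% of its change in bond order, and C5-C1 has made 42% of its change in bond order. On average the four forming and breaking bonds stand at 62% of their change in bond order. The computed measure of evenness is a synchronicity of 0.89 at the transition state. As for where the saddle point lies, the blind forecast that the transition state would be central does not hold: this is a late transition state.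

Now the energies. The convention: energies are given in electronic energy at ωB97M-V/def2-TZVP//B3LYP-D3(BJ)/def2-SVP in the gas phase, unless something else is named, and a barrier is counted from the minimum at the reactant end of the path. The fragmentation comes with a 25.5 kcal/mol reaction energy in electronic energy between the minima at the two ends of the path at ωB97M-V/def2-TZVP//B3LYP-D3(BJ)/def2-SVP in the gas phase. How high is the climb? The geometry level itself gives a barrier of 90.1 kcal/mol in electronic energy above the minimum at the reactant end of the path at B3LYP-D3(BJ)/def2-SVP in the gas phase. A second functional yields a barrier of 95.0 kcal/mol in electronic energy above the minimum at the reactant end of the path at M06-2X/def2-TZVP//B3LYP-D3(BJ)/def2-SVP in the gas phase. The reference value is a barrier of 96.7 kcal/mol in electronic energy above the minimum at the reactant end of the path at ωB97M-V/def2-TZVP//B3LYP-D3(BJ)/def2-SVP in the gas phase. The blind forecast of 48.0 kcal/mol for the barrier in electronic energy above the minimum at the reactant end of the path at ωB97M-V/def2-TZVP//B3LYP-D3(BJ)/def2-SVP in the gas phase came out 48.7 kcal/mol too low.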